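`COc1cccc([C:2]#[CH:1])c1.C[S:9][OH:4]`

Where does H4 stand, between O4 and C2, at the top of the climb? Let us write the reaction on the board: `COc1cccc([C:2]#[CH:1])c1.C[S:9][OH:4]>>COc1cccc(/[CH:2]=[CH:1]/[S@@:9](C)=[O:4])c1`. As drawn, from left to right, this step is a syn addition of a sulfenic acid to an alkyne over five centres, giving the vinyl sulfoxide. Partner A is `[CH:1]#[C:2]c1cccc(OC)c1`, which bears C1 and C2, and partner B is `C[S:9][OH:4]`, which bears O4, H4 and S9.

Reading the drawing, we count two bonds that form, C2-H4 and C1-S9, and one that breaks, O4-H4. The triple bond C2-C1 appears as a double bond in the product, and so does the single bond S9-O4. C2 carries the benzene ring, with its methoxy group meta to the alkyne; C1 carries only its own hydrogen. S9 carries a methyl group and O4. H4 has to pass from O4 to C2, and S9 has to attach to C1.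

Does the path pause at an intermediate on the way? The path has a single stage. To keep our terms straight, by bond order is meant the Wiberg bond order in the IAO basis, by charge the IAO charge, at B3LYP-D3(BJ)/def2-SVP. H4 starts out on O4, with an O4-H4 distance of 0.98 Å at the reactant end of the path. At the saddle point we find 1.47 Å for C2-H4 and 2.34 Å for C1-S9 and 1.15 Å for O4-H4 at the transition state.

How far has each bond come? C2-H4 has made 36% of its change in bond order, and O4-H4 has made 37% of its change in bond order. At the transition state, O4-H4 and C2-H4 are about equally far along, and along the path O4-H4 and C2-H4 change together. Turning to the sulfur, C1-S9 has made 47% of its change in bond order at the transition state. On average the three forming and breaking bonds stand at 40% of their change in bond order, and the saddle point is early.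

What moves as the structure crosses the saddle? The crossing carries a single imaginary frequency of 844i cm-1. Here, of the stretching of the three forming and breaking bonds in the imaginary mode, C2-H4 makes up 57%, and of the stretching of the three forming and breaking bonds in the imaginary mode, O4-H4 makes up 42%.

Which partner gives electrons? Partner B has given up 0.18 e of charge at the transition state. On the orbital side, the gap from the HOMO of partner B to the LUMO of partner A at B3LYP-D3(BJ)/def2-SVP, 5.1 eV, is smaller than the gap from the HOMO of partner A to the LUMO of partner B at B3LYP-D3(BJ)/def2-SVP, 6.1 eV.

Now the height. Energies are given in electronic energy at B3LYP-D3(BJ)/def2-TZVP//B3LYP-D3(BJ)/def2-SVP in the gas phase and a barrier is counted from the complex of the two partners, unless something else is named. The climb comes out as a barrier of 18.8 kcal/mol at B3LYP-D3(BJ)/def2-TZVP//B3LYP-D3(BJ)/def2-SVP in the gas phase, in electronic energy, above the complex of the two partners. What does it cost to bend each partner into shape? The electronic distortion energy of partner A at B3LYP-D3(BJ)/def2-SVP in the gas phase, 18.7 kcal/mol, and that of partner B, 18.0 kcal/mol, are about the same. And where does the step end? It ends with a -25.1 kcal/mol reaction energy at B3LYP-D3(BJ)/def2-TZVP//B3LYP-D3(BJ)/def2-SVP in the gas phase, in electronic energy, between the minima at the two ends of the path.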